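Before anything else, look at the groups around the reacting atoms in this reaction: `C#[C:8][C:4](N)(N=C)[C-:9]=[NH2+:6]>>C#[C:8]/[C:9]([NH2:6])=[C:4](\N)N=C`. What changes in this step is this: a carbon-carbon bond forms, a carbon-carbon bond breaks, a carbon-carbon single bond becomes a double bond and a carbon-nitrogen double bond becomes a single bond; the class of this step holds steps that start from one molecule, taken from a public data set and computed anew, that share one pattern of such changes with it. The sorting looks at the changing bonds and at which of them share an atom, at nothing beyond in the molecule; the members hold up to 9 non-hydrogen atoms. Start at C4, the saturated carbon of the reactant. What does it carry? Four groups: an amino group, the nitrogen of an imine with a methylene end, the ethynyl group through C8, and C9. Now take its neighbour C9, which has a formal negative charge and a double bond to N6. N6 has a formal positive charge and two hydrogens. The two charges cancel, and the molecule is neutral overall. C8 is the inner carbon of the ethynyl group, and its triple bond runs to a terminal carbon with one hydrogen. Which bonds change? C4-C8 breaks and C9-C8 forms. C9-N6 drops to a single bond, and C4-C9 rises to a double bond. Where is the ring? At the saddle point C4, C8 and C9 form a three-membered ring, with N6 outside it. What is new in the product? It is a neutral alkene: C9 now bears the ethynyl group and N6 as an amino group, and C4 bears its amino group and the imine nitrogen. Both barriers count from the minimum at the reactant end of the path, at B3LYP-D3(BJ)/def2-SVP in the gas phase, with geometries and harmonic frequencies of that level; in this class one molecule passes through the saddle point. A barrier with zero-point energy is the electronic barrier plus the change in the energy that vibrations retain at absolute zero. -1.6 kcal/mol: that is the correction of this step, whose barrier is 20.6 kcal/mol in electronic energy and 19.0 kcal/mol with zero-point energy. 114 of this class's steps give a median correction of -1.7 kcal/mol; their middle four fifths span -2.2 kcal/mol to -1.3 kcal/mol; the step told here lies inside that range. With 1.7 kcal/mol taken off, the electronic barrier met the barrier with zero-point energy within 0.5 kcal/mol in at least four of five counted steps; the same serves for a further step of the class. Applied here the rule yields 18.9 kcal/mol, the calculation 19.0 kcal/mol; that leaves 0.1 kcal/mol, which is inside the margin.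

How often such an estimate holds was counted on some computed cases of the class; for further cases it may hold less often.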